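The forecaster's first thought on seeing `C[c:11]1[n:7][n:5][cH:6][n:3][n:10]1.CC(C)(C)[C:4]#[CH:9]>>CC(C)(C)[C:4]1=[CH:9][C@@:11]2(C)[N:7]=[N:5][C@@H:6]1[N:3]=[N:10]2` was of the ring: with four nitrogens among its six atoms, it should be short of electrons and should draw them from the triple bond. The step drawn here, read from left to right, is a Diels-Alder reaction of an azine with an alkyne. Partner A is `C[c:11]1[n:7][n:5][cH:6][n:3][n:10]1`, which bears N3, N5, C6, N7, N10 and C11, and partner B is `[CH:9]#[C:4]C(C)(C)C`, which bears C4 and C9. Two new bonds must form, C11-C9 and C6-C4. C11 bears the methyl group and C6 a hydrogen; C4 bears the tert-butyl group and C9 a hydrogen. In the drawn product N7-N5 and N10-N3 are double bonds, and C9-C4 is a double bond as well.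

The forecaster reasoned that the alkyne's occupied orbital would feed the ring's vacant orbital at C11 and C6. The tert-butyl group on C4 was expected to push the larger share of that occupied orbital onto C9, so C11-C9 should be the shorter forming bond. The same group should also hold C4 away from the ring, and that would leave C6-C4 distinctly longer. The methyl group on C11 was thought to be too small to reverse this. An alkyl alkyne should be a weak donor and this ring only a moderate acceptor, so the forecaster judged that the pairing would be slow. The forecaster inferred an early transition state: the forming bonds should still be long and the ring should be only slightly puckered.

The calculation locates a saddle point with a single imaginary frequency of 437i cm-1. The optimised structure has C11-C9 measuring 2.16 Å at the transition state. The forecast of 2.15 Å for C11-C9 is 0.01 Å shorter than the calculated value and counts as a hit. The other new bond is C6-C4 measuring 2.25 Å. The forecast of 2.35 Å for C6-C4 is 0.10 Å longer than the calculated value and counts as a hit. For scale, the path ends with C11-C9 measuring 1.49 Å at the product end of the path and C6-C4 measuring 1.50 Å.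

Lengths alone leave open how far the bonding has come. By bond order is meant the Wiberg bond order in the IAO basis, by charge the IAO charge, at B3LYP-D3(BJ)/def2-SVP. The saddle point carries a C11-C9 bond order of 0.33 at the transition state and a C6-C4 bond order of 0.28. C11-C9 has made 32% of its change in bond order, and C6-C4 has made 28% of its change in bond order. On average the two forming bonds stand at 30% of their change in bond order. In the ring, the nitrogen-nitrogen bonds stand at an N10-N3 bond order of 1.59 and an N7-N5 bond order of 1.59. The two alkyne carbons are joined with a C9-C4 bond order of 2.49. Along the path the bonds change in one stage. The blind forecast that the transition state would be early holds: the transition state is early.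

Next, the orbitals and the charge. The gap from the HOMO of partner A to the LUMO of partner B at B3LYP-D3(BJ)/def2-SVP, 7.8 eV, is larger than the gap from the HOMO of partner B to the LUMO of partner A at B3LYP-D3(BJ)/def2-SVP, 4.3 eV. Partner B has given up 0.11 e of charge at the transition state, and partner A has taken up 0.11 e of charge at the transition state.

That leaves the energies. The level is ωB97M-V/def2-TZVP//B3LYP-D3(BJ)/def2-SVP in the gas phase, the energies are given in electronic energy and a barrier is counted from the separated molecules, unless something else is named. The whole step is worth a reaction energy that comes to -40.3 kcal/mol between the separate, relaxed molecules of the two sides, in electronic energy at ωB97M-V/def2-TZVP//B3LYP-D3(BJ)/def2-SVP in the gas phase. Getting the two molecules into shape has its price: the electronic distortion energy of partner A at B3LYP-D3(BJ)/def2-SVP in the gas phase, 17.9 kcal/mol, is larger than that of partner B, 12.4 kcal/mol. Against that stands an electronic interaction energy of -16.8 kcal/mol between the two distorted partners at the transition state at B3LYP-D3(BJ)/def2-SVP in the gas phase. The geometry level on its own gives a barrier that comes to 13.6 kcal/mol above the separated molecules, in electronic energy at B3LYP-D3(BJ)/def2-SVP in the gas phase. The climb for this step comes out as a barrier that comes to 17.5 kcal/mol above the separated molecules, in electronic energy at ωB97M-V/def2-TZVP//B3LYP-D3(BJ)/def2-SVP in the gas phase. The blind forecast of 22.0 kcal/mol for the barrier in electronic energy above the separated molecules at ωB97M-V/def2-TZVP//B3LYP-D3(BJ)/def2-SVP in the gas phase lies 4.5 kcal/mol over the calculated value.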